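`O=C[C:5]1=[CH:8][C:7](=O)[C:4](=[O:10])[O:1]1>>O=C[C:5]([CH:8]=[C:7]=O)=[O:1].[C-:4]#[O+:10]`

`FC(F)[C:5]1=[CH:8][C:7](=[O:2])[C:4](=[O:10])[O:1]1>>FC(F)[C:5]([CH:8]=[C:7]=[O:2])=[O:1].[C-:4]#[O+:10]`

The pair shown is made of two reactions of a single class: from left to right as drawn, a loss of carbon monoxide from a furan-2,3-dione to an alpha-oxoketene each time.

One change separates the two structures: the formyl member has a formyl group on C5, the difluoromethyl member a difluoromethyl group on that same atom. Left-hand side of each: one molecule, a five-membered ring with one oxygen in it and two neighbouring ring carbonyl groups. Going round the ring: O1, C4, C7, C8, C5, back to O1. Right-hand side of each: two molecules, carbon monoxide and an open-chain alpha-oxoketene. For both members, O1-C4 breaks and C4-C7 breaks, so the ring is gone. C4 and O10 stand apart on the right as carbon monoxide, and C4-O10 rises to a triple bond. In the open chain, O1-C5 rises to a double bond, making C5 a ketone carbon. C7-C8 rises to a double bond, which gives the ketene end. C8-C5 drops to a single bond. Where the varied group sits: directly on C5 on both sides, an atom whose bonds change. On the left C5 is the ring carbon bonded to O1 and C8; on the right it is the ketone carbon, with O1 as its oxygen and C8 as its neighbour in the chain.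

One definition serves both members: right-hand side less left-hand side, taken between the separate, relaxed molecules of the two sides; the same structures, those optimised in the gas phase, are used in both media; only the medium changes; the reaction energies stay electronic and at B3LYP-D3(BJ)/def2-SVP; which member has the lower, that is the more negative, reaction energy is said only for differences above 1.0 kcal/mol. In the gas phase the reaction energy of the formyl member is 14.8 kcal/mol and that of the difluoromethyl member 16.5 kcal/mol: a difference of 1.7 kcal/mol, and the formyl member lies lower. In a conductor-like polarizable continuum model of toluene the formyl member shows a reaction energy of 15.6 kcal/mol, the difluoromethyl member one of 17.3 kcal/mol; the difference comes to 1.7 kcal/mol, and the lower value belongs to the formyl member. Subtracting the formyl member's reaction energy from the difluoromethyl member's gives the energy of a formal exchange: the difluoromethyl member's reaction forwards, the formyl member's backwards. As the medium changes, the formyl member's reaction energy shifts by +0.8 kcal/mol, the difluoromethyl member's by +0.8 kcal/mol: the difference stays at +1.7 kcal/mol, the same to the tenth. The count for this class covers 341 pairs built from 235 reactions: this change of medium shifts a reaction energy by 0.9 kcal/mol and the difference within a pair by 0.2 kcal/mol, median sizes; in eight pairs out of ten the difference changes by at most 0.5 kcal/mol; of 196 pairs with a lower member in the gas phase, that member is still the lower in the conductor-like model of toluene in 190, the other one in none, and the call is too close in 6; this pair was itself counted. On a further pair from this class, take the difference as it stands in the gas phase and use that value in the conductor-like model of toluene: eight pairs out of ten stay within 0.5 kcal/mol; the lower member stays the lower in 190 of 196 pairs that can be ranked; single reaction energies are shifted at least twice as much, 0.9 kcal/mol against 0.2 kcal/mol in the median; the 0.5 kcal/mol reflects how the differences scatter, not how accurate the continuum model is. In this pair the difference is the same to the tenth at both settings, within the rule's 0.5 kcal/mol; and the formyl member keeps the lower reaction energy from the gas phase to the conductor-like model of toluene.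

How often such an estimate holds was counted on some computed cases of the class; for further cases it may hold less often.

With the geometries unchanged, a better level, ωB97M-V/def2-TZVP, gives gas-phase reaction energies of +7.8 kcal/mol for the formyl member and +9.9 kcal/mol for the difluoromethyl member.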